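`O[CH:1]1[O:3][NH:2][NH:9][CH2:4]1`

Five atoms carry all the change in this step: C1, O3, N2, N9 and C4, which form a ring of five reacting atoms at the saddle point. The reactant `O[CH:1]1[O:3][NH:2][NH:9][CH2:4]1` is drawn as a saturated heterocycle in which C1 bears a hydroxyl group and is bonded to O3 and to C4, while N2 stands between O3 and N9. Two bonds break, C4-N9 and C1-O3. The carbon fragment leaves as `O[CH:1]=[CH2:4]`, in which C1-C4 rises to a double bond. The remaining three atoms leave as `[H]/[N:9]=[NH+:2]/[O-:3]`, in which N2-N9 rises to a double bond, N2 carries a formal positive charge and O3 a formal negative one. The whole step reads `O[CH:1]1[O:3][NH:2][NH:9][CH2:4]1>>O[CH:1]=[CH2:4].[H]/[N:9]=[NH+:2]/[O-:3]`.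

How high is the saddle point above the ring compound, and by how much does that height move when the level of theory is changed? A convention is needed for what comes next: barriers are counted from the minimum at the reactant end of the path; unless something else is named they are given in electronic energy, in the gas phase, at B3LYP-D3(BJ)/def2-SVP. The saddle point and the minima on both sides were optimised at B3LYP-D3(BJ)/def2-SVP, and every other level is a single point on those geometries. At the geometry's own level the calculation finds a barrier of 36.5 kcal/mol in electronic energy above the minimum at the reactant end of the path at B3LYP-D3(BJ)/def2-SVP in the gas phase. The products lie at a reaction energy of 8.4 kcal/mol in electronic energy between the minima at the two ends of the path at B3LYP-D3(BJ)/def2-SVP in the gas phase.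

What does the dispersion term contribute? With it left out, the step shows a barrier of 37.2 kcal/mol in electronic energy above the minimum at the reactant end of the path at B3LYP/def2-SVP//B3LYP-D3(BJ)/def2-SVP in the gas phase, along with a reaction energy of 6.5 kcal/mol in electronic energy between the minima at the two ends of the path at B3LYP/def2-SVP//B3LYP-D3(BJ)/def2-SVP in the gas phase. Put as a shift, at B3LYP-D3(BJ)/def2-SVP, in electronic energy, the D3(BJ) dispersion term moves the barrier, counted from the minimum at the reactant end of the path, by 0.7 kcal/mol, which counts as about the same.

What does the third level give? The single points there yield a barrier of 46.7 kcal/mol in electronic energy above the minimum at the reactant end of the path at ωB97M-V/def2-TZVP//B3LYP-D3(BJ)/def2-SVP in the gas phase. For the two ends of the path they yield a reaction energy of 17.5 kcal/mol in electronic energy between the minima at the two ends of the path at ωB97M-V/def2-TZVP//B3LYP-D3(BJ)/def2-SVP in the gas phase. Against the geometry's own level, going from B3LYP-D3(BJ)/def2-SVP to ωB97M-V/def2-TZVP//B3LYP-D3(BJ)/def2-SVP, in electronic energy in the gas phase, raises the barrier, counted from the minimum at the reactant end of the path, by 10.2 kcal/mol.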